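Student: When ethylene adds one of its own carbon-hydrogen bonds across the carbonyl group of carbamic acid, where on the path do the bonds change, and how high is the climb?

Let us start with what the drawings show. The two reactants are `N[C:8](=[O:2])O` and `C=[CH2:3]`, and the product is `C=[CH:3][C:8](N)(O)[OH:2]`. In the acid, C8 carries an amino group, a hydroxyl group and the doubly bonded oxygen O2. In ethylene, C3 is a vinylic carbon, doubly bonded to its neighbour, and H3 is one of the hydrogens on it. In the product C8 has four single bonds: to the amino group, to two hydroxyl groups and to the vinyl group. To get there, C8-C3 forms, O2-H3 forms and C3-H3 breaks, while C8-O2 drops to a single bond. The reacting atoms C8, O2, H3 and C3 close a ring of four atoms at the transition state.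

What would one expect from these drawings alone? A forecaster reasoned that a four-membered arrangement would give a bent hydrogen transfer with poor overlap. It reasoned that the amino and hydroxyl groups should make C8 a poor electrophile, and that the vinylic bond to H3 should be hard to break. On both counts the forecaster expected a very high barrier. The forecaster judged the product to be much higher in energy than the reactants, so the transition state was expected to be late. It thought that C3 would bond to C8 first, and that H3 would slide to O2 only afterwards. The forecaster pictured all of this as a single event, so the path should run in one stage.

Now we walk along the computed path. Two conventions come first. For the energies, unless something else is named, an energy here is an electronic energy at B3LYP-D3(BJ)/def2-SVP in the gas phase, and a barrier is counted from the complex of the two partners. For the bonds, the bond orders are of Wiberg's kind, in the IAO basis.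

Look at the four-atom ring near the reactant end, and ask where H3 stands between C3 and O2: at 4% of the stretch of the path in which the bonds change the electronic energy at B3LYP-D3(BJ)/def2-SVP in the gas phase is 32.8 kcal/mol above the complex of the two partners, with C8-C3 at 2.40 Å (bond order 0.03), O2-H3 at 1.63 Å (0.05), C3-H3 at 1.07 Å (0.86).

Next, look for the top of the climb. The calculation finds a barrier of 80.5 kcal/mol in electronic energy above the complex of the two partners at B3LYP-D3(BJ)/def2-SVP in the gas phase, and a single-point energy on the same geometry gives a barrier of 82.5 kcal/mol in electronic energy above the complex of the two partners at ωB97M-V/def2-TZVP//B3LYP-D3(BJ)/def2-SVP in the gas phase. On the height, the blind forecast of 72.0 kcal/mol for the barrier in electronic energy above the complex of the two partners at B3LYP-D3(BJ)/def2-SVP in the gas phase lies 8.5 kcal/mol under the calculated value.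

Where does this top lie? The transition state lies at 36% of the stretch of the path in which the bonds change. As to its position, the blind forecast that the transition state would be late does not hold: judged by how far the bond changes have come, the transition state is central.

Do the bonds change in a sequence? The forecast that C8-C3 would change before O2-H3 along the path stays open: the calculation does not settle it.

Then comes the number of stages, and here the forecast that the path would run in one stage holds: the path has a single stage.

Finally, go to the product end and look again at the same three distances, above all the one between C8 and C3: at 100% of the stretch of the path in which the bonds change the electronic energy at B3LYP-D3(BJ)/def2-SVP in the gas phase is 41.2 kcal/mol above the complex of the two partners, with C8-C3 at 1.81 Å (bond order 0.83), O2-H3 at 0.97 Å (0.85), C3-H3 at 2.23 Å (0.01).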